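What happens at nitrogen and carbon when the substrate meets the fluorobenzyl bromide, `O1C2(OCC1)CCC([N:8]1C[C@@H](c3c(cc(cc3)O)CC1)O)CC2.c1c(ccc(c1)F)[CH2:2][Br:7]>>Oc1ccc2c(c1)CC[N@@+:8](C1CCC3(CC1)OCCO3)([CH2:2]c1ccc(F)cc1)C[C@@H]2O.[Br-:7]`, and how high does the barrier lie?

Begin with the groups around the two reacting centres. N8 is a tertiary ring nitrogen. It bears two ring methylene carbons and one carbon of a cyclohexane ring that carries a cyclic ketal at its far side. One of those methylene carbons is joined to a carbon bearing a hydroxyl group. C2 is a methylene carbon that bears Br7 and a benzene ring with fluorine para to it.

Now compare the two sides of the arrow. N8-C2 forms and C2-Br7 breaks, so N8 carries a positive formal charge in the product and Br7 stands as bromide.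

In kind, the step is a halide displacement at carbon by a tertiary amine.

From these structures alone, the forecaster reasoned that the cost of pulling charge apart would set the barrier. It expected the benzylic position and the good bromide leaving group to lower that barrier. It also thought that the nearby hydroxyl group could help hold the charge on the departing bromide. The substituents on N8 were expected to work against the attack. At the saddle point, C2-Br7 should be clearly stretched, and those same substituents should keep N8-C2 from closing further.

What do the two bonds look like in the computed structures? The optimised geometries place C2-Br7 at 1.97 Å at the path's start and N8-C2 at 1.54 Å in the path's last minimum. The structure between them has an N8-C2 separation of 2.10 Å and C2-Br7 at 2.65 Å at the saddle, with an angle N8-C2-Br7 of 162° at the saddle point.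

On the forming bond, the blind guess of 2.08 Å for N8-C2 at the saddle point is 0.02 Å shorter than the calculated value.

The guess of 2.50 Å for C2-Br7 is 0.15 Å shorter than the calculated value.

One further measure helps with these two bonds: Wiberg bond orders and charges come from GFN2-xTB. Here the calculation assigns a bond order of 0.32 for N8-C2 at the saddle point and a bond order of 0.43 for C2-Br7.

That leaves your second question, the height.

The origin of the geometries and energies is a neural network potential, OrbMol v2.

Barriers start from the complex of the two partners, in gas-phase electronic energy, except where stated.

On this footing this step has a 30.9 kcal/mol barrier. The path was followed from one initial conformer.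

The blind forecast of 20.0 kcal/mol for the barrier lies 10.9 kcal/mol under the calculated value. The potential imitates ωB97M-V in def2-TZVPD.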